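`CO[C@H:3]1[CH2:5][C:7](C(F)(F)F)=[N:6]1>>CO/[CH:3]=[N:6]/[C:7](C(F)(F)F)=[CH2:5]`

`COC(=O)c1ccc([C@@H:3]2[CH2:5][C:7](C(F)(F)F)=[N:6]2)cc1>>COC(=O)c1ccc(/[CH:3]=[N:6]/[C:7](C(F)(F)F)=[CH2:5])cc1`

One class holds both reactions shown: taken from left to right as drawn, either one is a four-electron ring opening of a 1-azetine.

The single change between the two structures is the group on C3: a methoxy group in the methoxy member, a 4-(methoxycarbonyl)phenyl group in the 4-(methoxycarbonyl)phenyl member. On the left-hand side of each reaction stands a four-membered ring. Its ring atoms run from C3 through C5, C7 and N6 back to C3. There C3 bears the changed group and one hydrogen, C5 is a methylene carbon, and C7, which carries a trifluoromethyl group, is double-bonded to N6. On the right-hand side stands an open chain: the methylene end C5 is joined to C7, C7 to N6, and N6 to C3. In both reactions the C5-C3 bond breaks, and no new connection between atoms appears. C5-C7 rises to a double bond, N6-C3 rises to a double bond, and C7-N6 drops to a single bond. On both sides the changed group stands directly on C3, an atom whose bonds change: on the left as a substituent of the ring, on the right at the carbon end of the N6-C3 double bond. In the methoxy member its oxygen is the atom bonded to C3. In the 4-(methoxycarbonyl)phenyl member a benzene ring carbon is bonded to C3, and the ester group stands para to that carbon.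

Neither kind of energy has structures of its own: structures and harmonic frequencies are those of B3LYP-D3(BJ)/def2-SVP; reaction energies are ranked with their signs, the more negative being the lower, and not ranked at 1.0 kcal/mol or less apart; neither the level nor the medium changes: each number is a reaction energy at B3LYP-D3(BJ)/def2-SVP in the gas phase; for both members the reaction energy is taken between the reactant and the product, each at its lowest located minimum, right-hand side less left-hand side; each free energy is that of ideal gases at 1 atm and 298.15 K. The methoxy member has a reaction energy of -21.1 kcal/mol in electronic energy, the 4-(methoxycarbonyl)phenyl member one of -14.6 kcal/mol, so that the methoxy member lies 6.5 kcal/mol lower. The methoxy member's reaction energy in free energy amounts to -21.6 kcal/mol, the 4-(methoxycarbonyl)phenyl member's to -14.8 kcal/mol: a difference of 6.8 kcal/mol, and the methoxy member lies lower. Run the 4-(methoxycarbonyl)phenyl member's reaction forwards and the methoxy member's backwards, on paper: the energy of that exchange is the 4-(methoxycarbonyl)phenyl member's reaction energy less the methoxy member's. As the kind of energy changes, the methoxy member's reaction energy shifts by -0.5 kcal/mol, the 4-(methoxycarbonyl)phenyl member's by -0.2 kcal/mol; that takes the difference from +6.5 kcal/mol to +6.8 kcal/mol: a change of 0.3 kcal/mol. From 264 reactions of this class 313 pairs were formed and counted: by size, reaction energies shift by 1.5 kcal/mol in the median and differences change by 0.4 kcal/mol; eight in ten differences change by no more than 1.0 kcal/mol; a lower member is named in electronic energy in 232 pairs; in free energy that member stays lower in 198, gives way in none, and the call is too close in 34; that count includes this pair. If the pair is a new one of this class, take the difference in free energy to be its value in electronic energy: within 1.0 kcal/mol of that value eight times out of ten; the lower member stays the lower in 198 of 232 pairs that can be ranked; one reaction energy alone shifts by 1.5 kcal/mol in the median, at least double the 0.4 kcal/mol of a difference; the counts compare one setting with the other and give no verdict on the harmonic treatment. The rule, applied to this pair, misses by 0.3 kcal/mol, within the 1.0 kcal/mol allowed; the ranking is the same both times: the methoxy member lies lower in electronic energy and in free energy.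

How often such an estimate holds was counted on some computed cases of the class; for further cases it may hold less often.

B3LYP-D3(BJ)/def2-SVP puts the electronic reaction energies too low: on the same geometries ωB97M-V/def2-TZVP gives -15.1 kcal/mol for the methoxy member and -7.6 kcal/mol for the 4-(methoxycarbonyl)phenyl member.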